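In `CC[C:8]1=[C:9](C)[C@:11]2(C)[N:10]=[N:7][C@H:3]1[N:4]=[N:6]2>>CC[c:8]1[cH:3][n:7][n:10][c:11](C)[c:9]1C.[N:4]#[N:6]`, the reactant has two bridgeheads: C3, which bears a hydrogen, and C11, which bears a methyl group. As drawn, from left to right, this step is a retro-Diels-Alder loss of dinitrogen from the bicyclic adduct of an azine and an alkyne. Three bridges of two atoms each link C3 and C11, and each ring of the bicyclic reactant has six members. One bridge is the double bond C9-C8, with an ethyl group on C8, which is bonded to C3, and a methyl group on C9, which is bonded to C11. Another is the double bond N7-N10, with N7 on C3 and N10 on C11. The remaining bridge is the double bond N6-N4, with N4 on C3 and N6 on C11. Two bonds break in this step: C11-N6 and N4-C3. N6-N4 rises to a triple bond in the dinitrogen molecule. The other product has a new aromatic ring of six atoms, C3, N7, N10, C11, C9 and C8, in which the two nitrogens are adjacent. C11-N10, C11-C9, C3-N7 and C3-C8, all drawn single in the reactant, gain double-bond character, and the drawn double bonds N7-N10 and C9-C8 become bonds of that ring. C3 now bears its hydrogen and C11 its methyl group as ring substituents, and neither atom is a stereocentre in the product. Both barriers count from the reactant at its lowest located minimum, at B3LYP-D3(BJ)/def2-SVP, with geometries and harmonic frequencies of that level, as an ideal gas at 298.15 K and 1 atm; in this class one molecule passes through the saddle point. Three terms lead from the electronic barrier to the free energy of activation: zero-point energy, thermal enthalpy, and minus the temperature times the entropy, each as a change. -1.0 kcal/mol: that is the correction of this step, whose barrier is 1.5 kcal/mol in electronic energy and 0.5 kcal/mol in free energy. By itself the entropy term is -0.1 kcal/mol: on one molecule's way to the saddle point, translation and nearly all rotation stay as they were. 53 steps counted for the class: a median correction of -0.8 kcal/mol, four in five between -1.0 kcal/mol and -0.7 kcal/mol; this step's correction lies at the lower end of that range. The rule to carry over: electronic barrier less 0.8 kcal/mol gives the barrier in free energy, within 0.2 kcal/mol for at least four in five counted steps. 1.5 kcal/mol less 0.8 kcal/mol leaves 0.7 kcal/mol; computed: 0.5 kcal/mol; the gap, 0.2 kcal/mol, lies inside the margin.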